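`CC(C)(C)[C:6](/[CH:4]=[CH:1]\[CH3:7])=[O:9]>>CC(C)(C)/[C:6](=[CH:4]/[CH:1]=[CH2:7])[OH:9]`

`O=[N+]([O-])c1ccc([C:6](/[CH:4]=[CH:1]\[CH3:7])=[O:9])cc1>>O=[N+]([O-])c1ccc(/[C:6](=[CH:4]/[CH:1]=[CH2:7])[OH:9])cc1`

Taken from left to right as drawn, each of the two reactions is a [1,5] sigmatropic shift of hydrogen from a methyl group, cis to the carbonyl group, to the oxygen of an enone or enal, giving a dienol.

The tert-butyl member and the 4-nitrophenyl member share one reacting chain: the methyl carbon C7, bearing H7, is joined to C1; C1 is double-bonded to C4; C4 is joined to the carbonyl carbon C6; and C6 is double-bonded to O9. The left-hand side of each reaction holds this enone, with the methyl group and the carbonyl group cis. The right-hand side holds the dienol, in which C7 is a methylene end and O9 carries the former H7 as a hydroxyl group on C6. In both reactions H7-O9 is a new bond and H7-C7 breaks. C7-C1 rises to a double bond, and C4-C6 rises to a double bond. C1-C4 drops to a single bond, and C6-O9 drops to a single bond. The one group that is changed is the substituent on C6: a tert-butyl group in the tert-butyl member, a 4-nitrophenyl group in the 4-nitrophenyl member. On both sides of each reaction this group is bonded directly to C6, an atom whose bonds change. In the 4-nitrophenyl member the nitro group stands at the ring position opposite the carbon bonded to C6.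

Neither the level nor the medium changes: each number is a reaction energy at B3LYP-D3(BJ)/def2-SVP in the gas phase; right-hand side less left-hand side, taken between the reactant and the product, each at its lowest located minimum: that is either member's reaction energy; the structures of reactants and products were optimised once, at B3LYP-D3(BJ)/def2-SVP, and their harmonic frequencies come from that level too; two reaction energies within 1.0 kcal/mol of each other are too close to call; otherwise the more negative one is named as the lower; in the free energies the temperature is 298.15 K and each molecule is an ideal gas at 1 atm.

The tert-butyl member has a reaction energy of 10.2 kcal/mol in electronic energy, the 4-nitrophenyl member one of 8.4 kcal/mol; the 4-nitrophenyl member's reaction energy is the lower of the two, by 1.8 kcal/mol.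

For the reaction energy in free energy the calculation returns 11.4 kcal/mol for the tert-butyl member and 9.3 kcal/mol for the 4-nitrophenyl member; the difference comes to 2.1 kcal/mol, and the lower value belongs to the 4-nitrophenyl member.

On paper, the 4-nitrophenyl member's reaction forwards and the tert-butyl member's backwards add up to an exchange, whose energy is the 4-nitrophenyl member's reaction energy less the tert-butyl member's.

Between electronic energy and free energy the shifts in reaction energy are +1.2 kcal/mol for the tert-butyl member, +0.9 kcal/mol for the 4-nitrophenyl member; the difference was -1.8 kcal/mol and becomes -2.1 kcal/mol: a change of 0.3 kcal/mol.

For this class the count runs over 148 pairs, which draw on 120 reactions: 0.3 kcal/mol is the median size of a difference's change, 1.3 kcal/mol that of a reaction energy's shift; in eight pairs out of ten the change is 0.5 kcal/mol or less; a lower member is named in electronic energy in 89 pairs; in free energy that member stays lower in 77, gives way in none, and the call is too close in 12; the pairs counted for the class include this pair.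

In the case of one more pair from this class, no correction is applied: the difference in electronic energy is taken over in free energy, and eight times out of ten that misses by 0.5 kcal/mol or less; in 77 of the 89 ranked pairs the lower member stays the same; a difference changes by 0.3 kcal/mol in the median, a reaction energy on its own shifts by 1.3 kcal/mol: at least twice as much; the accuracy of the harmonic treatment is not what these counts test.

Carried over unchanged, this pair's difference would be off by 0.3 kcal/mol, within the 0.5 kcal/mol allowed; the ranking is the same both times: the 4-nitrophenyl member lies lower in electronic energy and in free energy.

How often such an estimate holds was counted on some computed cases of the class; for further cases it may hold less often.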